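In `O=[N+]([O-])c1ccc([C:3]#[N+:4][CH2-:8])cc1` the carbon C3 carries the para-nitrophenyl ring and is triple-bonded to N4, which bears a formal positive charge. N4 is bonded in turn to the methylene end C8, which bears a formal negative charge. In the allene `C=[C:9]=[CH2:7]` the central carbon C9 is double-bonded to the terminal methylene C7 and to a second terminal methylene that carries no label. The names of the paths count C3 and C9 as the substituted carbons and C7 as the unsubstituted one. Each molecule offers two ends to the other, and the fork lies in how these ends pair.

The path called substituted carbon at unsubstituted carbon is drawn as `O=[N+]([O-])c1ccc([C:3]#[N+:4][CH2-:8])cc1.C=[C:9]=[CH2:7]>>C=[C:9]1[CH2:8][N:4]=[C:3](c2ccc([N+](=O)[O-])cc2)[CH2:7]1`. Here C3-C7 and C8-C9 form, C3-N4 drops from a triple to a double bond, and C7-C9 drops to a single bond. The path called substituted carbon at substituted carbon is drawn as `O=[N+]([O-])c1ccc([C:3]#[N+:4][CH2-:8])cc1.C=[C:9]=[CH2:7]>>C=[C:9]1[C:3](c2ccc([N+](=O)[O-])cc2)=[N:4][CH2:8][CH2:7]1`. Here C3-C9 and C8-C7 form, C3-N4 drops from a triple to a double bond, and C9-C7 drops to a single bond. Both products, `C=C1CN=C(c2ccc([N+](=O)[O-])cc2)C1` and `C=C1CCN=C1c1ccc([N+](=O)[O-])cc1`, hold a five-membered ring with an exocyclic methylene group.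

The forecaster reasoned that C8 would be the nucleophilic end and that C3 would be the electrophilic end, which is probably mistaken, since in a nitrile ylide of this kind the nucleophilic end is usually the nitrile carbon, here C3. The forecaster judged that the empty frontier orbital of the allene would concentrate on C9 and that C7 would be the site of electron density. The forecaster inferred that C8 should pair with C9 and that C3 should pair with C7. It thought that the aryl-bearing C3 would approach the open terminal C7 with ease. The rival pairing would force the aryl ring to twist against the two allene arms. On the forecaster's view of the polarity, that pairing would also send C8 to a terminal carbon that should attract it poorly. The forecaster expected that the path joining C8 to C9 and C3 to C7 would have the lower barrier, and it guessed a definite size for the gap.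

Unless something else is named, barriers are counted from the separated molecules and given in electronic energy, in the gas phase, at ωB97M-V/def2-TZVP//B3LYP-D3(BJ)/def2-SVP. For the pair of barriers, the blind forecast that the substituted carbon at unsubstituted carbon path would have the lower barrier does not hold: the barrier in electronic energy above the separated molecules at ωB97M-V/def2-TZVP//B3LYP-D3(BJ)/def2-SVP in the gas phase on the substituted carbon at substituted carbon path, 7.9 kcal/mol, is lower than that on the substituted carbon at unsubstituted carbon path, 9.7 kcal/mol. The blind forecast of 3.0 kcal/mol for the gap by which the substituted carbon at unsubstituted carbon path would lie below the other, both barriers taken in electronic energy above the separated molecules at ωB97M-V/def2-TZVP//B3LYP-D3(BJ)/def2-SVP in the gas phase, came out 4.8 kcal/mol too large.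

The next question is how far each path has come at its saddle point. The bond orders are of Wiberg's kind, in the IAO basis and the charges are IAO charges, at B3LYP-D3(BJ)/def2-SVP. Turning to the forming bonds, C3-C7 stands at 21% of its change in bond order at the transition state of the substituted carbon at unsubstituted carbon path, and C8-C9 stands at 23% of its change in bond order. At the transition state of the substituted carbon at unsubstituted carbon path, C8-C9 and C3-C7 are about equally far along. On the rival pairing, C3-C9 stands at 21% of its change in bond order at the transition state of the substituted carbon at substituted carbon path, and C8-C7 stands at 22% of its change in bond order. At the transition state of the substituted carbon at substituted carbon path, C8-C7 and C3-C9 are about equally far along. As for the position of the saddle points, the transition state is early in both paths.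

With both saddle points described, the barriers can be set against each other. Between the two paths, the barrier in electronic energy above the separated molecules at ωB97M-V/def2-TZVP//B3LYP-D3(BJ)/def2-SVP in the gas phase of the substituted carbon at unsubstituted carbon path lies 1.8 kcal/mol above that of the substituted carbon at substituted carbon path. The substituted carbon at substituted carbon path is favoured over the substituted carbon at unsubstituted carbon path, of the paths computed.

The comparison of the saddle points begins with the molecule that bears the aryl ring. The two paths are about the same in the charge on C3 and the charge on C8, all at the transition state. The atoms of the allene remain to be compared. The allene carbons C7 and C9 carry -0.33 e on C7 at the transition state of the substituted carbon at unsubstituted carbon path and -0.01 e on C9. On the rival path the same two carbons carry -0.36 e on C7 at the transition state of the substituted carbon at substituted carbon path and 0.00 e on C9.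

Beyond the saddle points lie the two ring products. For these, the reaction energy in electronic energy between the separate, relaxed molecules of the two sides at ωB97M-V/def2-TZVP//B3LYP-D3(BJ)/def2-SVP in the gas phase on the substituted carbon at substituted carbon path, -89.6 kcal/mol, and that on the substituted carbon at unsubstituted carbon path, -89.4 kcal/mol, are about the same. In a further pair of barriers, the barrier in electronic energy above the separated molecules at B3LYP-D3(BJ)/def2-SVP in the gas phase on the substituted carbon at unsubstituted carbon path, 6.8 kcal/mol, is higher than that on the substituted carbon at substituted carbon path, 4.9 kcal/mol.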